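I read the drawings before anything else. The hydroxy member is `O=[c:9]1o[cH:4][c:1](O)[nH:8]1`, a five-membered ring. C9 is the carbonyl carbon, bonded to N8 and to the ring oxygen. C4 sits on that same ring oxygen and is bonded to C1. C1 is bonded to N8. The hydrogen member, `O=[c:9]1o[cH:4][cH:1][nH:8]1`, is the same ring with a hydrogen on C1 where the other has a hydroxy group. That is the one change.

Where does the varied position sit? C1 gains and loses no bond as drawn. It is next to C4 on one side and next to N8 on the other, and both of those do change partners. Written out, the hydroxy case is `O=[c:9]1o[cH:4][c:1](O)[nH:8]1>>[H]/[N:8]=[C:1](\O)[CH:4]1O[C:9]1=O`. C9-C4 forms. N8-C9 breaks. The product holds a three-membered ring made of C9, C4 and the oxygen, with an imine outside it. The four reacting atoms make a ring of four at the saddle point.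

Now the expectation from the structures alone. The forecaster reasoned that the hydroxy group would push electron density onto C4. It thought that this should make C4 a better nucleophile toward C9. The forecaster argued that the same group should also stabilise the new imine in the product. Both effects were expected to help the hydroxy member. The margin was expected to be moderate, since the forecaster mistakenly judged that the group acts from a remote carbon, when C1 is in fact bonded to both C4 and N8.

I need energies now, and a convention for them: the level is B3LYP-D3/TZVP in the gas phase and the energies are given in electronic energy, unless something else is named; a barrier is counted from the reactant as the data set optimised it on its own. The energies are the RGD1 data set's own, at B3LYP-D3/TZVP; the set assigned each saddle point to its reaction with a trained classifier and reports no path followed from any of them at a DFT level; bond orders and charges are ours, at B3LYP-D3(BJ)/def2-SVP on the data set's geometries.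

On the two barriers: the blind forecast that the hydroxy member would have the lower barrier holds: the barrier in electronic energy at B3LYP-D3/TZVP in the gas phase (above the reactant as the data set optimised it on its own) for the hydrogen member, 80.7 kcal/mol, is higher than that for the hydroxy member, 68.6 kcal/mol. On the size of the gap: the blind forecast of 4.0 kcal/mol for the gap by which the hydroxy member would lie below the other, both barriers taken in electronic energy at B3LYP-D3/TZVP in the gas phase (above the reactant as the data set optimised it on its own), came out 8.1 kcal/mol too small. As a plain difference, the calculation gives that the barrier in electronic energy at B3LYP-D3/TZVP in the gas phase (above the reactant as the data set optimised it on its own) of the hydroxy member lies 12.1 kcal/mol below that of the hydrogen member.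

Next, where each step comes out in energy. The calculation gives that the reaction energy in electronic energy at B3LYP-D3/TZVP in the gas phase (between the molecules of the two sides, each as the data set optimised it on its own) for the hydroxy member, 24.6 kcal/mol, is lower than that for the hydrogen member, 40.5 kcal/mol.

Now the two saddle points, bond by bond. C1 is bonded to C4, and I ask about the new bond at C4. The calculation gives that C9-C4 at the transition state of the hydroxy member, 1.81 Å, is shorter than that bond at the transition state of the hydrogen member, 1.87 Å. C1 is also bonded to N8, and I turn to the bond that N8 gives up. There the calculation gives that N8-C9 at the transition state of the hydroxy member, 1.97 Å, is shorter than that bond at the transition state of the hydrogen member, 2.05 Å.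

How far has each bond come? A word on the measure: the bond orders are of Wiberg's kind, in the IAO basis, at B3LYP-D3(BJ)/def2-SVP on the data set's geometries. For the member with the hydroxy group, at the transition state of the hydroxy member, C9-C4 is less advanced than N8-C9. For the other one, N8-C9 is further along than C9-C4 at the transition state of the hydrogen member. On position, the transition state is central in both members. Side by side, the two members are about the same in the mean share of their change in bond order that the two forming and breaking bonds have made and the synchronicity, all at the transition state.

Does the length of the breaking bond at the transition state go along with the barrier here?

In this pair the lower barrier in electronic energy at B3LYP-D3/TZVP in the gas phase goes with the shorter N8-C9 distance at the transition state.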